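`CC(=O)[C:4]#[N+:8][O-:3].C1[CH:5]=[CH:9]1`

An acetyl group sits directly on C4, the carbon of the nitrile oxide `CC(=O)[C:4]#[N+:8][O-:3]`: its carbonyl carbon is bonded to C4 and to a methyl group, and C4 bears no hydrogen. C4 is triple-bonded to N8, which carries a formal positive charge, and N8 is singly bonded to O3, which carries a formal negative charge. The other partner, `[CH:9]1=[CH:5]C1`, is cyclopropene: a three-membered ring with a double bond between C5 and C9, each bearing one hydrogen, and a methylene carbon completing the ring. The step as drawn is `CC(=O)[C:4]#[N+:8][O-:3].C1[CH:5]=[CH:9]1>>CC(=O)[C:4]1=[N:8][O:3][C@@H:9]2C[C@H:5]12`. What can join these two molecules? The chain C4, N8, O3 ends in a carbon and an oxygen, and the alkene offers two carbons, C5 and C9, with the same groups on each. Two bonds form in the same step: C4-C5 forms and O3-C9 forms. C5-C9 drops to a single bond, and C4-N8, drawn triple in the nitrile oxide, stands as a double bond in the product. The formal charges on N8 and O3 are gone from the drawn product `CC(=O)[C:4]1=[N:8][O:3][C@@H:9]2C[C@H:5]12`. This molecule holds a five-membered ring of C4, N8, O3, C9 and C5, which shares C5-C9 with the three-membered ring. The acetyl oxygen is a separate atom from O3, and its carbon-oxygen double bond stands unchanged in the product, as does the methylene carbon of the small ring. How high is the barrier to this ring closure? Each number in a solvent rests on single points at the gas-phase geometries, in electronic energy at B3LYP-D3(BJ)/def2-SVP, and is set against the gas phase; the barrier is counted from the complex of the two partners; up to 0.5 kcal/mol counts as about the same. The calculation gives for this cycloaddition a barrier of 8.2 kcal/mol in the gas phase. At the saddle point the reacting atoms C4, N8, O3, C9 and C5 form a ring of five atoms. The conductor-like model raises the barrier by 0.4 kcal/mol in acetonitrile and raises it by 0.2 kcal/mol in toluene: both count as about the same as in the gas phase. SMD raises the barrier by 0.8 kcal/mol in acetonitrile and raises it by 0.8 kcal/mol in toluene. The two continuum models part most for toluene: SMD gives a barrier 0.6 kcal/mol higher than the conductor-like model. The acetyl group stays bonded to C4 throughout the step. By charge is meant the IAO charge. The labelled atoms are C4, N8 and O3 of the nitrile oxide and C5 and C9 of the alkene; at them C4-C5 and O3-C9 form, while C4-N8 passes from triple to double and C5-C9 drops to a single bond. At the transition state the labelled atoms bear 0.15 e less charge, signs aside, than at the reactant end of the path. In every 100 steps computed alike whose labelled atoms bear over 0.10 e less charge, signs aside, at the transition state, acetonitrile in the conductor-like model lowers the barrier in 31, raises it in 33 and leaves it about the same in 36: this step belongs to the 36 with about the same barrier; in SMD acetonitrile raises this step's barrier.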